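For the step `NC(=O)[N@H+:4]([O-:5])[CH2:3]O>>NC(=O)[NH:4][O:5][CH2:3]O`, how high is the barrier, how far does that figure depend on the kind of calculation, and what allowance belongs to a next step of the same sort?

C3-O5 has to form and C3-N4 has to break. Sorted by what happens to the bonds, this step stands with steps that start from one molecule, from a public data set, recomputed alike, in which likewise a carbon-oxygen bond forms and a carbon-nitrogen bond breaks. Of a structure only the changing bonds, and which of them have an atom in common, decide on membership; 10 non-hydrogen atoms is the largest member's size.

The reactant has separated formal charges within one molecule. Its central atom is N4, drawn as a stereocentre with four substituents: a hydrogen, the carbonyl carbon of a carbamoyl group, O5 and C3. N4 carries the formal positive charge. O5, attached to N4 alone, carries the formal negative charge. C3 is a methylene carbon that also bears a hydroxyl group. The two changing bonds have C3 in common, and their other ends, N4 and O5, are neighbours in the reactant: the hydroxymethyl group passes from N4 to O5. In the product, the new bond makes O5 a neutral oxygen between N4 and C3. C3 now bears O5 and the hydroxyl oxygen, and N4, neutral as well, bears the hydrogen, the carbamoyl group and O5.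

Counted from the minimum at the reactant end of the path: electronic energies, gas phase, geometries from B3LYP-D3(BJ)/def2-SVP throughout. The barrier of this step: 54.0 kcal/mol at M06-2X/def2-TZVP; 51.6 kcal/mol at ωB97M-V/def2-TZVP; the move, -2.4 kcal/mol. In its class, 145 steps computed alike, the same change comes to -2.1 kcal/mol in the median and to between -3.2 kcal/mol and +0.1 kcal/mol in eight of ten: this step lies inside that span. A median move of -2.1 kcal/mol is less than the scatter around it: the allowance counts for more than the median; take the barrier at M06-2X/def2-TZVP of a next step computed alike and add the median of its class; the barrier at ωB97M-V/def2-TZVP should lie within 2.2 kcal/mol of that: it held in eight of ten or more of these steps. Taken as it is, this step's barrier at M06-2X/def2-TZVP misses the one at ωB97M-V/def2-TZVP by 2.4 kcal/mol; adding the median gives 51.9 kcal/mol and leaves 0.3 kcal/mol: within the allowance. This step is one of the 145 steps counted.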